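Start with what the forecaster had in front of it: the two structures, the bonds that change, the level, the medium and the question asked. What it lacked was any number from the calculation, so you are in the same position as you read the drawing. Here is the step: `c1cc(-[c:12]2[c:9]([O:13][CH2:2][CH:3]=[CH2:4])[cH:5][cH:10][cH:11][cH:8]2)co1>>c1cc([C@:12]2([CH2:4][CH:3]=[CH2:2])[C:9](=[O:13])[CH:5]=[CH:10][CH:11]=[CH:8]2)co1`.

The step drawn here, read from left to right, is a Claisen-type [3,3]-sigmatropic rearrangement of an allyl vinyl or allyl aryl ether, sulfide or amine.

Read the left side with care. C12 is a ring carbon, it carries the furan ring, and its neighbour C9 carries O13. O13 holds the allyl chain through C2, and the far end of that chain is C4. Which bonds must change? C12-C4 forms and O13-C2 breaks. On the right side, C9-O13 has risen to a double bond, C2-C3 has risen to a double bond, and C3-C4 has dropped to a single bond. C12 now has four carbon neighbours.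

What would you reason from that alone? The forecaster reasoned that the ring would lose its aromatic stabilization in the product, so the step should be uphill. It reasoned that the transition state would carry a good part of that cost. The forecaster expected the furan ring on the new quaternary carbon to add to the climb. That ring should also hold C4 at a somewhat longer distance. The forecaster expected the carbon-oxygen bond to be stretched and the forming carbon-carbon bond to be still long. The forecaster reasoned that the uphill change would move the transition state somewhat toward product, and that both partial bonds would stay intermediate; it concluded that the transition state would be central.

Now for the calculation. It locates a saddle point with a single imaginary frequency of 262i cm-1, and the path has a single stage. The level is M06-2X/def2-TZVP//B3LYP-D3(BJ)/def2-SVP in the gas phase and the energies are given in electronic energy, unless something else is named; a barrier is counted from the minimum at the reactant end of the path.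

How do the two ends of the path compare? The step comes with a reaction energy of 16.4 kcal/mol in electronic energy between the minima at the two ends of the path at M06-2X/def2-TZVP//B3LYP-D3(BJ)/def2-SVP in the gas phase.

And how high is the climb? The calculation gives a barrier of 38.8 kcal/mol in electronic energy above the minimum at the reactant end of the path at M06-2X/def2-TZVP//B3LYP-D3(BJ)/def2-SVP in the gas phase. The blind forecast of 33.0 kcal/mol for the barrier in electronic energy above the minimum at the reactant end of the path at M06-2X/def2-TZVP//B3LYP-D3(BJ)/def2-SVP in the gas phase lies 5.8 kcal/mol under the calculated value.

Next, the geometry. Take the forming bond: the optimised structure has C12-C4 at 2.30 Å at the transition state. The forecast of 2.35 Å for C12-C4 is 0.05 Å longer than the calculated value and counts as a hit.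

The bond that breaks begins with O13-C2 at 1.43 Å at the reactant end of the path. The optimised structure then has O13-C2 at 2.31 Å at the transition state. The forecast of 2.15 Å for O13-C2 is 0.16 Å shorter than the calculated value.

For the next question you need a definition: by bond order is meant the Wiberg bond order in the IAO basis, by charge the IAO charge, at B3LYP-D3(BJ)/def2-SVP. How far has each bond come? The forming bond carries a C12-C4 bond order of 0.31 at the transition state, and the breaking one carries an O13-C2 bond order of 0.21. C12-C4 has covered 34% of the way to its product bond order, while O13-C2 has covered 78% of the way to its product bond order. On average the two forming and breaking bonds stand at 56% of their change in bond order. The two bonds come with a synchronicity of 0.61 at the transition state.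

What about the oxygen itself? You start from O13 with a charge of -0.36 e at the reactant end of the path and arrive at O13 with a charge of -0.47 e at the transition state.

Now the look of the transition state: the blind forecast that the transition state would be central holds: this is a central transition state.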